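Notes to self. The forecaster could see the structures, the bonds that change, the level, the medium and what was asked; it could see no number from the calculation, neither an energy nor a length. Its forecast would have to come from the drawing alone.

The step as drawn: `C[C:6](=[O:2])[C@@H:3](c1ccncc1)[SiH3:5]>>C/[C:6]([O:2][SiH3:5])=[CH:3]\c1ccncc1`. On the left, C6 is a carbonyl carbon: it holds O2 by a double bond and carries a methyl group. Its neighbour C3 carries one hydrogen, a pyridine ring and the silyl group, with Si5 bonded to C3. On the right, Si5 is bonded to O2, C3 still has its hydrogen and the ring, and C3-C6 is drawn double. So Si5-O2 forms and Si5-C3 breaks, while C6-O2 drops to a single bond and C3-C6 rises to a double bond.

The step drawn here, read from left to right, is a 1,3-shift of a silyl group from carbon to oxygen.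

The forecaster pictured a cyclic arrangement with silicon briefly bound to both C3 and O2. It reasoned that the departing silicon would leave partial carbanion character on C3. The forecaster argued that the pyridine ring should spread that negative charge and should lower the barrier. It expected the compact silyl group to expand its coordination readily, and that too should help the barrier. The forecaster reasoned that the cyclic arrangement should still cost energy, so it guessed a figure for the barrier with both effects in mind. For the geometry, the forecaster expected the breaking bond to be stretched beyond a normal length. It expected the forming bond to be longer than a normal one and already substantially formed. It guessed a distance for each of the two. The forecaster concluded that the transition state would be central with both bonds partly made.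

Now the calculation. The saddle point has a single imaginary frequency of 413i cm-1, and the path runs in one stage. Si5-O2 makes up 42% of the stretching of the two forming and breaking bonds in the imaginary mode, and Si5-C3 makes up 58% of the stretching of the two forming and breaking bonds in the imaginary mode.

Energies come next, and energies are given in electronic energy at B3LYP-D3(BJ)/def2-SVP in the gas phase, unless something else is named, and a barrier is counted from the reactant at its lowest located minimum. The step comes with a reaction energy of -8.5 kcal/mol in electronic energy between the separate, relaxed molecules of the two sides at B3LYP-D3(BJ)/def2-SVP in the gas phase.

How high is the saddle point? One figure is a 24.1 kcal/mol barrier in electronic energy above the reactant at its lowest located minimum at B3LYP-D3(BJ)/def2-TZVP//B3LYP-D3(BJ)/def2-SVP in the gas phase. Another is a 22.1 kcal/mol barrier in electronic energy above the reactant at its lowest located minimum at PBE0-D3(BJ)/def2-TZVP//B3LYP-D3(BJ)/def2-SVP in the gas phase. The third is a 28.6 kcal/mol barrier in electronic energy above the reactant at its lowest located minimum at ωB97X-D/6-311+G(d,p)//B3LYP-D3(BJ)/def2-SVP in the gas phase. The reference figure is a 26.4 kcal/mol barrier in electronic energy above the reactant at its lowest located minimum at B3LYP-D3(BJ)/def2-SVP in the gas phase. The blind forecast of 24.0 kcal/mol for the barrier in electronic energy above the reactant at its lowest located minimum at B3LYP-D3(BJ)/def2-SVP in the gas phase lies 2.4 kcal/mol under the calculated value.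

Geometry next, starting from the bond that breaks. The path has Si5-C3 at 1.92 Å at the reactant end of the path and Si5-C3 at 2.25 Å at the transition state. The forecast of 2.25 Å for Si5-C3 is exactly the calculated value and counts as a hit.

On the forming side the path has Si5-O2 at 1.69 Å at the product end of the path and Si5-O2 at 1.95 Å at the transition state. The forecast of 1.95 Å for Si5-O2 is exactly the calculated value and counts as a hit.

Charges and bond orders remain, and they need a definition. By bond order is meant the Wiberg bond order in the IAO basis, by charge the IAO charge. The silyl silicon shows Si5 with a charge of 0.64 e at the reactant end of the path and Si5 with a charge of 0.75 e at the transition state. The carbon it leaves has C3 with a charge of -0.42 e at the reactant end of the path and C3 with a charge of -0.37 e at the transition state. The oxygen it reaches has O2 with a charge of -0.40 e at the reactant end of the path and O2 with a charge of -0.48 e at the transition state.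

The two bonds that carry the silyl group come with an Si5-O2 bond order of 0.43 and an Si5-C3 bond order of 0.40. The backbone between C3 and O2 has a C3-C6 bond order of 1.28 and a C6-O2 bond order of 1.42.

How far have the two bonds to silicon come? Si5-O2 has covered 54% of the way to its product bond order, and Si5-C3 has covered 54% of the way to its product bond order. At the transition state, Si5-C3 and Si5-O2 are about equally far along, with a synchronicity of 1.00 at the transition state. The two forming and breaking bonds have made 54% of their change in bond order on average at the transition state. The blind forecast that the transition state would be central holds: the saddle point is central.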